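`CC(C)C[C:9](=[O:7])[N:6](C)[SiH:2](C)C`

Which groups sit at the reacting atoms? C9 is a carbonyl carbon: O7 is double-bonded to it, N6 is single-bonded to it, and its third partner is the methylene end of an isobutyl group. N6 carries a methyl group and Si2. Si2 is the silicon of a dimethylsilyl group, with one hydrogen and two methyl groups on it.

What is drawn on each side? The reaction as drawn is `CC(C)C[C:9](=[O:7])[N:6](C)[SiH:2](C)C>>CC(C)C/[C:9]([O:7][SiH:2](C)C)=[N:6]\C`. The step drawn here, read from left to right, is a 1,3-shift of a silyl group from nitrogen to oxygen.

What are the two molecules? The reactant is an amide with the silyl group on its nitrogen. The product is a silyl imidate, with the silyl group on oxygen. Both are neutral and open-chain, and neither structure carries a formal charge.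

Which bonds are new, and which are gone? Si2-O7 is new on the product side, and Si2-N6 is gone. N6-C9 rises to a double bond, and C9-O7 drops to a single bond.

What surrounds the reacting atoms on the product side? O7 links C9 to Si2. N6 has two partners, C9 and its methyl group.

Reaction energies are differences between the reactant and the product, each at its lowest located minimum; all energies are electronic energies in the gas phase; both levels are run on one set of geometries, from B3LYP-D3(BJ)/def2-SVP. This step's reaction energy is 3.2 kcal/mol at B3LYP/def2-SVP and 4.9 kcal/mol at B3LYP-D3(BJ)/def2-SVP; the shift is +1.7 kcal/mol. Among the 198 steps counted for this class, the same change of level shifts the reaction energy by +1.9 kcal/mol in the median, by +1.0 kcal/mol to +3.6 kcal/mol in eight of ten; among those counted, this step lies inside that span. Given a further step of the class, the reaction energy at B3LYP-D3(BJ)/def2-SVP is estimated as the one at B3LYP/def2-SVP plus 1.9 kcal/mol; the margin is 1.7 kcal/mol, that span's farthest reach from its median; the margin is on the shift between the two levels alone, not on how accurate either level is. For this step the rule yields 3.2 kcal/mol plus 1.9 kcal/mol, that is 5.1 kcal/mol, where B3LYP-D3(BJ)/def2-SVP gives 4.9 kcal/mol; 0.2 kcal/mol apart, inside the margin.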